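`C[C:2]1=[C:9](c2ccccc2)[N:1](C)[C:4](=[O:5])[C:6]1=O`

Note to self on this one, structures before anything else. The ring has five atoms: N1, C4, C6, C2 and C9. N1 carries a methyl group and sits between C9, which bears a phenyl group, and C4, a carbonyl carbon with O5 on it. C6 is the other carbonyl carbon and sits between C4 and C2. C2 carries a methyl group of its own and shares the ring double bond with C9. The labelled step: `C[C:2]1=[C:9](c2ccccc2)[N:1](C)[C:4](=[O:5])[C:6]1=O>>C[C:2](/[C:9](c1ccccc1)=[N:1]/C)=[C:6]=O.[C-:4]#[O+:5]`

Reading across, N1-C4 breaks and C4-C6 breaks, so C4 leaves with O5 as carbon monoxide and the ring is gone. N1-C9 rises to a double bond, C6-C2 rises to a double bond, C4-O5 rises to a triple bond, and C2-C9 drops to a single bond. The step drawn here, read from left to right, is a loss of carbon monoxide from a pyrrole-2,3-dione to an imidoylketene.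

What is open: how high is the saddle point of this step? And how far does that figure move with the kind of energy, with the level, with the medium?

The convention comes now: unless something else is named, an energy here is an electronic energy at ωB97M-V/def2-TZVP on geometries from B3LYP-D3(BJ)/def2-SVP in the gas phase, and a barrier is counted from the reactant at its lowest located minimum. The step then faces a 48.0 kcal/mol barrier in electronic energy above the reactant at its lowest located minimum at ωB97M-V/def2-TZVP//B3LYP-D3(BJ)/def2-SVP in the gas phase.

Now up the ladder of energies, one kind at a time. With the vibrational zero point included, the same saddle point stands at a 44.5 kcal/mol barrier in electronic energy with zero-point energy above the reactant at its lowest located minimum at ωB97M-V/def2-TZVP//B3LYP-D3(BJ)/def2-SVP in the gas phase. Enthalpy is the next rung, with a 45.2 kcal/mol barrier in enthalpy above the reactant at its lowest located minimum at ωB97M-V/def2-TZVP//B3LYP-D3(BJ)/def2-SVP in the gas phase. Free energy comes after that, as a 43.0 kcal/mol barrier in free energy (harmonic, 1 atm) above the reactant at its lowest located minimum at ωB97M-V/def2-TZVP//B3LYP-D3(BJ)/def2-SVP in the gas phase.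

The treatment of low modes after Grimme places each vibration's entropy between that of a harmonic oscillator and that of a free rotor, nearer the rotor the softer the vibration, while zero-point energy and enthalpy stay harmonic. Treated that way, the step has a 43.5 kcal/mol barrier in free energy (low modes after Grimme, 1 atm) above the reactant at its lowest located minimum at ωB97M-V/def2-TZVP//B3LYP-D3(BJ)/def2-SVP in the gas phase.

The standard state is the remaining switch. For the harmonic treatment it gives a 43.0 kcal/mol barrier in free energy (harmonic, 1 M) above the reactant at its lowest located minimum at ωB97M-V/def2-TZVP//B3LYP-D3(BJ)/def2-SVP in the gas phase. For the low-mode treatment it gives a 43.5 kcal/mol barrier in free energy (low modes after Grimme, 1 M) above the reactant at its lowest located minimum at ωB97M-V/def2-TZVP//B3LYP-D3(BJ)/def2-SVP in the gas phase.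

Next, the same geometries under other levels. The barrier in electronic energy above the reactant at its lowest located minimum in the gas phase, always with the saddle point and the minima on both sides as optimised at B3LYP-D3(BJ)/def2-SVP, comes to 50.7 kcal/mol at B3LYP-D3(BJ)/def2-SVP, 47.9 kcal/mol at B3LYP-D3(BJ)/6-31G(d), 48.2 kcal/mol at M06-2X/def2-TZVP, 51.5 kcal/mol at ωB97X-D/def2-TZVP and 48.0 kcal/mol at ωB97M-V/def2-TZVP. Each of these can also be held against the level of the geometry itself. Set against B3LYP-D3(BJ)/def2-SVP, B3LYP-D3(BJ)/6-31G(d)//B3LYP-D3(BJ)/def2-SVP lowers the barrier, counted from the reactant at its lowest located minimum, by 2.8 kcal/mol, both in electronic energy in the gas phase. On the same footing, set against B3LYP-D3(BJ)/def2-SVP, M06-2X/def2-TZVP//B3LYP-D3(BJ)/def2-SVP lowers the barrier, counted from the reactant at its lowest located minimum, by 2.5 kcal/mol, both in electronic energy in the gas phase. The remaining comparison: set against B3LYP-D3(BJ)/def2-SVP, ωB97X-D/def2-TZVP//B3LYP-D3(BJ)/def2-SVP moves the barrier, counted from the reactant at its lowest located minimum, by 0.8 kcal/mol, which counts as about the same, both in electronic energy in the gas phase.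

The medium comes in at the end, with two continuum models for each of two solvents. Going from the gas phase to a conductor-like polarizable continuum model of toluene at B3LYP-D3(BJ)/def2-SVP, in electronic energy, raises the barrier, counted from the reactant at its lowest located minimum, by 2.7 kcal/mol. With the other model, going from the gas phase to the SMD (solvation model based on density) continuum model of toluene at B3LYP-D3(BJ)/def2-SVP, in electronic energy, raises the barrier, counted from the reactant at its lowest located minimum, by 4.5 kcal/mol. For the second solvent, going from the gas phase to a conductor-like polarizable continuum model of acetonitrile at B3LYP-D3(BJ)/def2-SVP, in electronic energy, raises the barrier, counted from the reactant at its lowest located minimum, by 5.0 kcal/mol. Its other model completes the set: going from the gas phase to the SMD (solvation model based on density) continuum model of acetonitrile at B3LYP-D3(BJ)/def2-SVP, in electronic energy, raises the barrier, counted from the reactant at its lowest located minimum, by 6.7 kcal/mol.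

Where does the step lead?

The path ends with a reaction energy of 32.8 kcal/mol in electronic energy between the minima at the two ends of the path at ωB97M-V/def2-TZVP//B3LYP-D3(BJ)/def2-SVP in the gas phase.

The geometry's own level has a reaction energy of 41.9 kcal/mol in electronic energy between the minima at the two ends of the path at B3LYP-D3(BJ)/def2-SVP in the gas phase.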